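Let us start with the ring, and for that we need the step on the board: `C[C:3](C)=[N:2]/[C:1](N)=[C:5](\C)O>>C[C:3]1(C)[N:2]=[C:1](N)[C:5]1(C)O`. Every change sits on four atoms, C1, N2, C3 and C5, and at the saddle point these reacting atoms form a ring of four atoms.

We read the drawing along the chain. C3 carries two methyl groups and a double bond to N2. N2 is joined to C1, which carries the amino group and a double bond to C5. C5 carries a methyl group and a hydroxyl group. N2 and C1 stand between C3 and C5, so a bond from C5 to C3 closes a ring. C5-C3 is the new bond. C1-C5 drops to a single bond, C1-N2 rises to a double bond, and C3-N2 drops to a single bond. The product as drawn holds a four-membered ring.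

The saddle point and the minima on both sides were optimised at B3LYP-D3(BJ)/def2-SVP, in the gas phase. Every other level here is a single point on those geometries. So we have questions for the board. How high is the barrier at the level of the optimisation? What do the single points give? How far does each of them stand from that first number?

The level is B3LYP-D3(BJ)/def2-SVP in the gas phase and the energies are given in electronic energy, unless something else is named; a barrier is counted from the minimum at the reactant end of the path.

For the climb to the saddle point, the calculation finds a barrier of 34.4 kcal/mol in electronic energy above the minimum at the reactant end of the path at B3LYP-D3(BJ)/def2-SVP in the gas phase.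

Next we take B3LYP/def2-SVP. That calculation yields a barrier of 35.3 kcal/mol in electronic energy above the minimum at the reactant end of the path at B3LYP/def2-SVP//B3LYP-D3(BJ)/def2-SVP in the gas phase.

Then we turn to M06-2X/def2-TZVP, with another name on both halves of the level. Here we write down a barrier of 35.5 kcal/mol in electronic energy above the minimum at the reactant end of the path at M06-2X/def2-TZVP//B3LYP-D3(BJ)/def2-SVP in the gas phase.

Now the two ends of the path, in the same order. We begin with a 4.7 kcal/mol reaction energy in electronic energy between the minima at the two ends of the path at B3LYP-D3(BJ)/def2-SVP in the gas phase. Next comes a 5.3 kcal/mol reaction energy in electronic energy between the minima at the two ends of the path at B3LYP/def2-SVP//B3LYP-D3(BJ)/def2-SVP in the gas phase. The third line on the board is a 0.9 kcal/mol reaction energy in electronic energy between the minima at the two ends of the path at M06-2X/def2-TZVP//B3LYP-D3(BJ)/def2-SVP in the gas phase.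

That leaves the differences in the barrier, again in the same order, starting with the dispersion term. At B3LYP-D3(BJ)/def2-SVP, in electronic energy, the D3(BJ) dispersion term moves the barrier, counted from the minimum at the reactant end of the path, by 0.9 kcal/mol, which counts as about the same. For the remaining single point, in electronic energy in the gas phase, the change from B3LYP-D3(BJ)/def2-SVP to M06-2X/def2-TZVP//B3LYP-D3(BJ)/def2-SVP raises the barrier, counted from the minimum at the reactant end of the path, by 1.1 kcal/mol.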